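Question: for the displacement `CC[S-:8].C[CH:5](C)[Cl:1]>>CC[S:8][CH:5](C)C.[Cl-:1]`, how high is the barrier, how long are the two changing bonds at the transition state, and where along the way does that transition state lie?

The forecaster thought at once of a bimolecular substitution in which sulfur would come in at the carbon from the side opposite chlorine. It reasoned that a soft, polarizable thiolate should be a strong nucleophile toward a soft carbon centre. Chloride was thought to be a good leaving group, though one that should stop short of outstanding. The forecaster argued that the two methyl groups on the reacting carbon would make the passage costlier than at a primary carbon. It reasoned further that a polar aprotic continuum should leave the anion reactive, and that the charge spread over sulfur and chlorine would be stabilised somewhat less than the localised charge of the free anion. The forecaster concluded that the free-energy barrier should also carry the price of bringing two molecules together. For the geometry, the forecaster assumed that the exchange would release little or no energy, so it expected a central transition state. It reasoned that both changing bonds should be stretched by like amounts beyond their normal lengths.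

Now the answer from the calculation. As drawn, S8-C5 forms and C5-Cl1 breaks, and the negative formal charge passes from sulfur to chlorine. To fix the names, partner A is `CC[S-:8]`, which bears S8, and partner B is `C[CH:5](C)[Cl:1]`, which bears Cl1 and C5. On the course of the reaction, the path has a single stage.

Geometry comes before energy. The bond to chlorine starts from a C5-Cl1 distance of 1.87 Å at the reactant end of the path, and the optimised saddle point has a C5-Cl1 distance of 2.39 Å at the transition state. The forecast of 2.35 Å for C5-Cl1 came out 0.04 Å too short, which counts as a hit. The bond to sulfur ends at an S8-C5 distance of 1.85 Å at the product end of the path, while the saddle point shows an S8-C5 distance of 2.87 Å at the transition state. About this second length, the forecast of 2.45 Å for S8-C5 came out 0.42 Å too short. The three reacting atoms span an angle S8-C5-Cl1 of 149° at the transition state.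

How far have the bonds changed at that point? A word on definitions is needed here: the bond orders are of Wiberg's kind, in the IAO basis and the charges are IAO charges, at B3LYP-D3(BJ)/ma-def2-SVP (with p functions on hydrogen). By that yardstick, S8-C5 has covered 26% of the way to its product bond order at the transition state, and C5-Cl1 has covered 53% of the way to its product bond order. In the same structure, on average the two forming and breaking bonds stand at 39% of their change in bond order. Charge has moved as well, in that partner A has given up 0.22 e of charge at the transition state. On the place of the saddle point along the way, the blind forecast that the transition state would be central does not hold: this is an early transition state.

The energies remain, and they need a convention: unless something else is named, an energy here is a free energy (harmonic, 1 atm) at ωB97M-V/def2-TZVP on geometries from B3LYP-D3(BJ)/ma-def2-SVP (with p functions on hydrogen) in a conductor-like polarizable continuum model of acetonitrile, and a barrier is counted from the separated molecules; the geometries were optimised in that medium too. The cost of reaching the saddle point can be divided between the two molecules and their mutual attraction: the 0.0 kcal/mol of electronic energy to distort partner A, the 16.2 kcal/mol of electronic energy to distort partner B and the electronic interaction energy of -6.5 kcal/mol between them add up to the barrier of 9.7 kcal/mol in electronic energy above the separated molecules at B3LYP-D3(BJ)/ma-def2-SVP (with p functions on hydrogen) in a conductor-like polarizable continuum model of acetonitrile. The whole exchange comes with a reaction energy of -27.0 kcal/mol in free energy (harmonic, 1 atm) between the separate, relaxed molecules of the two sides at ωB97M-V/def2-TZVP//B3LYP-D3(BJ)/ma-def2-SVP (with p functions on hydrogen) in a conductor-like polarizable continuum model of acetonitrile. At this level, the exchange releases more energy than the forecaster assumed. The climb itself the calculation finds to be a 25.2 kcal/mol barrier in free energy (harmonic, 1 atm) above the separated molecules at ωB97M-V/def2-TZVP//B3LYP-D3(BJ)/ma-def2-SVP (with p functions on hydrogen) in a conductor-like polarizable continuum model of acetonitrile. The blind forecast of 20.0 kcal/mol for the barrier in free energy (harmonic, 1 atm) above the separated molecules at ωB97M-V/def2-TZVP//B3LYP-D3(BJ)/ma-def2-SVP (with p functions on hydrogen) in a conductor-like polarizable continuum model of acetonitrile came out 5.2 kcal/mol too low.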